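`Clc1cccc(-[n:1]2[n:2][n:3][c:8](-c3ccccc3)[n:5]2)c1`

Start with what you can read off the drawing: on the left-hand side, a meta-chlorophenyl group sits on N1 and a phenyl group sits on C8, as you see in `Clc1cccc(-[n:1]2[n:2][n:3][c:8](-c3ccccc3)[n:5]2)c1>>Clc1cccc([N-:1][N+:5]#[C:8]c2ccccc2)c1.[N:2]#[N:3]`. As drawn, from left to right, this step is a loss of dinitrogen from a 2-substituted tetrazole to a nitrile imine.

What is the molecule on the left? Its central ring is five-membered, with four nitrogens and one carbon, and the drawing shows it with no formal charges. Which atoms stand next to the two substituted positions? In the ring, N1 has N2 and N5 as its neighbours, and C8 has N3 and N5. You can see that N5 lies between the two substituted positions, and that neither N5, N2 nor N3 carries a group of its own.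

What stands on the right? You find two molecules. One is dinitrogen, built from N2 and N3, and N2-N3 is drawn as a triple bond. The other is an open chain that runs from the meta-chlorophenyl group through N1, N5 and C8 to the phenyl group. In that chain, N1 bears a formal negative charge, N5 bears a formal positive charge, and C8-N5 is drawn as a triple bond.

Which bonds are gone? Two bonds break: C8-N3 and N1-N2. Which bonds are new? Look for a pair of atoms joined on the right and unjoined on the left, and you find none.

By reaction energy is meant the difference between the separate, relaxed molecules of the two sides; all energies are electronic energies in the gas phase; only the level of the energy changes: the geometries are those of B3LYP-D3(BJ)/def2-SVP. At M06-2X/def2-TZVP this step's reaction energy is 15.9 kcal/mol; at ωB97M-V/def2-TZVP it is 21.3 kcal/mol; the shift is +5.4 kcal/mol. In this class, with 274 steps counted, shifts run from +3.0 kcal/mol to +5.4 kcal/mol in eight cases of ten, with a median of +3.6 kcal/mol; this step, one of those counted, lies at the upper end of that span. With a further step of this class in hand, the class's rule gives its reaction energy at ωB97M-V/def2-TZVP as the one at M06-2X/def2-TZVP plus 3.6 kcal/mol, with a margin of 1.8 kcal/mol (how far the span above reaches from its median); what the margin covers is the shift's spread among the counted steps, not the error of either level. Worked on this step, 15.9 kcal/mol plus 3.6 kcal/mol makes 19.5 kcal/mol; at ωB97M-V/def2-TZVP the calculation gives 21.3 kcal/mol; 1.8 kcal/mol apart, inside the margin.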